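Which bonds change in this step, and what sits at the reacting atoms?

Read the groups off the drawing: `C[S@@:1](=O)[O:2][CH2:7][C:4]#[C:3]CC#N>>C[S@@:1](=O)(=[O:2])[C:3](CC#N)=[C:4]=[CH2:7]`. As drawn, from left to right, this step is a [2,3] rearrangement of a propargyl sulfinate to an allenyl sulfone.

In the reactant, S1 carries a methyl group, a terminal oxygen and O2, and O2 links S1 to the methylene carbon C7. C7 is bonded to the alkyne carbon C4, and the other alkyne carbon, C3, carries a cyanomethyl group. Between reactant and product, C3-S1 forms and C7-O2 breaks. O2-S1 rises to a double bond and C4-C7 rises to a double bond, while C3-C4, a triple bond in the reactant, is a double bond in the product. At the saddle point the reacting atoms S1, O2, C7, C4 and C3 form a ring of five atoms. In the product, S1 bears the methyl group, two doubly bonded oxygens and C3. C3 bears S1 and the cyanomethyl group, and C4 is the middle carbon of the allene, with C7 as its methylene end.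

Barriers are told in electronic energy, at B3LYP-D3(BJ)/def2-SVP; every structure stays as optimised in the gas phase; a solvent model changes the energy alone; each barrier stands above the reactant at its lowest located minimum. From the gas phase to a conductor-like polarizable continuum model of toluene this step's barrier goes from 30.0 kcal/mol to 29.8 kcal/mol; the shift with the change of medium is -0.2 kcal/mol. Taking the 79 counted steps of the class together, the same change of medium shifts the barrier by -1.0 kcal/mol in the median, and by -1.6 kcal/mol to -0.7 kcal/mol in eight of ten; this step, itself counted, lies above that span. For a further step that belongs to this class, the barrier in the conductor-like model of toluene is estimated as the one in the gas phase less 1.0 kcal/mol; the margin on that is 0.6 kcal/mol, the span's greatest distance from the median; the margin is on the shift alone, not on how true the continuum model is; at 0.6 kcal/mol the margin is over half of the median's 1.0 kcal/mol: the rule says which way the barrier shifts rather than how far. Worked through for this step, 30.0 kcal/mol less 1.0 kcal/mol equals 29.0 kcal/mol, while the conductor-like model of toluene gives 29.8 kcal/mol, and that leaves 0.8 kcal/mol, outside the margin; had nothing been taken off, only 0.2 kcal/mol would lie between the two: this step is served better without the rule. Oxidised sulfur needs a larger basis than def2-SVP. With the geometries unchanged, a better level, ωB97M-V/def2-TZVP, gives this step a gas-phase barrier of 24.4 kcal/mol.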